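`C/[CH:5]=[NH+:8]/[CH-:4]O.N[CH:6]=O`

Start with the bonds, class. C4-C6 forms, C5-H6 forms, and C6-H6 breaks. Write the whole step out as `C/[CH:5]=[NH+:8]/[CH-:4]O.N[CH:6]=O>>C[CH2:5][NH:8][CH:4](O)[C:6](N)=O` and find each label for yourself.

Who brings what? One molecule is `C/[CH:5]=[NH+:8]/[CH-:4]O`. As drawn, C4 bears a formal negative charge and a hydroxyl group, N8 bears the formal positive charge, and C5 carries a methyl group and is drawn with a double bond to N8. The other molecule is `N[CH:6]=O`, where C6 is the carbonyl carbon, holding an amino group, the oxygen and H6.

Now read the product, `C[CH2:5][NH:8][CH:4](O)[C:6](N)=O`. What has happened to H6? It has left C6 and sits on C5. What has happened to C6? It is attached to C4, with its amino group and its oxygen still in place. C5-N8 drops to a single bond. So a three-atom chain, C4, N8 and C5, takes up the two ends of one bond of the other molecule, the carbon at C4 and the hydrogen at C5.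

You can read all of that from the drawings. What the drawings cannot tell you is a height. How high is the saddle point above the two molecules taken apart? And how far does the answer differ from one level to another?

A word on bookkeeping before any energy: what follows is electronic energy at B3LYP-D3(BJ)/def2-SVP in the gas phase wherever nothing else is named, with each barrier counted from the separated molecules. The saddle point and the minima on both sides of it were optimised at that level, and every other level is a single point on those structures.

The geometry's own level yields a barrier of 6.7 kcal/mol in electronic energy above the separated molecules at B3LYP-D3(BJ)/def2-SVP in the gas phase.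

Next, look at the level whose name differs from it only by the missing correction term. There you find a barrier of 12.4 kcal/mol in electronic energy above the separated molecules at B3LYP/def2-SVP//B3LYP-D3(BJ)/def2-SVP in the gas phase. As a shift, set against B3LYP-D3(BJ)/def2-SVP, B3LYP/def2-SVP//B3LYP-D3(BJ)/def2-SVP raises the barrier, counted from the separated molecules, by 5.7 kcal/mol, both in electronic energy in the gas phase.

Then come the two levels with the other basis set. One of them returns a barrier of 8.7 kcal/mol in electronic energy above the separated molecules at M06-2X/def2-TZVP//B3LYP-D3(BJ)/def2-SVP in the gas phase. Which way is that shift, and how much? Set against B3LYP-D3(BJ)/def2-SVP, M06-2X/def2-TZVP//B3LYP-D3(BJ)/def2-SVP raises the barrier, counted from the separated molecules, by 2.0 kcal/mol, both in electronic energy in the gas phase.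

The remaining level has a barrier of 7.8 kcal/mol in electronic energy above the separated molecules at ωB97M-V/def2-TZVP//B3LYP-D3(BJ)/def2-SVP in the gas phase. For its shift, set against B3LYP-D3(BJ)/def2-SVP, ωB97M-V/def2-TZVP//B3LYP-D3(BJ)/def2-SVP raises the barrier, counted from the separated molecules, by 1.1 kcal/mol, both in electronic energy in the gas phase.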